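`O=[S@:4]1[CH2:6][C:7](Cl)=[CH:3][CH2:9][O:5]1`

You see a chlorine on C7, a hydrogen on C3, a methylene group at C6 and another at C9, and on S4 an oxygen that stands outside the ring: these are the groups on and next to the reacting atoms in `O=[S@:4]1[CH2:6][C:7](Cl)=[CH:3][CH2:9][O:5]1>>O=[S:4]=[O:5].Cl[C:7](=[CH2:6])[CH:3]=[CH2:9]`. As drawn, from left to right, this step is a retro-hetero-Diels-Alder loss of sulfur dioxide from a sultine to a diene.

What is the molecule on the left? It is `O=[S@:4]1[CH2:6][C:7](Cl)=[CH:3][CH2:9][O:5]1`, a ring of six atoms: S4, C6, C7, C3, C9 and O5, closed by the single bond between O5 and S4. The ring holds one carbon-carbon double bond, between C7 and C3. S4 is bonded to C6, to O5 and to the oxygen outside the ring, and the drawing marks a configuration at S4. O5 links S4 to C9.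

Which bonds must change? Look at the two links that tie the sulfur to the carbon chain. C6-S4 breaks, and C9-O5 breaks. Nothing else is severed, and every other change is a change of order. C6-C7 rises to a double bond, C3-C9 rises to a double bond, and C7-C3 drops to a single bond. O5-S4 rises to a double bond as well.

What is new on the right? In `O=[S:4]=[O:5]`, S4 now bears two doubly bonded oxygens and no carbon, and the mark of configuration is gone. In `[CH2:9]=[CH:3][C:7](=[CH2:6])Cl`, C6 and C9 are now methylene ends, and the chlorine stays on C7.

Electronic energies in the gas phase, barriers from the reactant at its lowest located minimum; both levels on geometries from B3LYP-D3(BJ)/def2-SVP. This step's numbers are for its exo transition state. 26.8 kcal/mol at M06-2X/def2-TZVP, 26.1 kcal/mol at ωB97M-V/def2-TZVP: this step's barrier moves by -0.7 kcal/mol between the two. Of its class 78 steps are computed alike: for them that move has a median of -0.1 kcal/mol, and eight of ten lie between -0.9 kcal/mol and +0.5 kcal/mol: this step lies inside that span. Between M06-2X/def2-TZVP and ωB97M-V/def2-TZVP the class's median move is small, -0.1 kcal/mol: on a next step of this class computed alike it is the allowance that counts: 0.8 kcal/mol around the barrier at M06-2X/def2-TZVP with the median added, as in eight of ten or more of these steps. Tried on this step: 26.7 kcal/mol expected, 26.1 kcal/mol found at ωB97M-V/def2-TZVP: off by 0.6 kcal/mol, inside the allowance.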